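Notes to self on what "the barrier" means for this cycloaddition, `CS/[CH:4]=[CH:9]/[CH:2]=[CH2:8].C[N:7]=[O:3]>>CS[C@@H:4]1[CH:9]=[CH:2][CH2:8][N:7](C)[O:3]1`.

Start with what the drawings show. The diene `[CH2:8]=[CH:2]/[CH:9]=[CH:4]/SC` carries a methylthio group on C4, one end of its four-carbon chain; the other end, C8, is a plain methylene. In between sit C9 and C2, each with one hydrogen. The partner `C[N:7]=[O:3]` has a methyl group on N7, and O3 bears nothing else. In the product `CS[C@@H:4]1[CH:9]=[CH:2][CH2:8][N:7](C)[O:3]1` the nitrogen is attached to the methylene end and the oxygen to the carbon that carries sulfur. Two bonds form: C8-N7 is a new bond and C4-O3 is a new bond. C8-C2 drops to a single bond, C9-C4 drops to a single bond, N7-O3 drops to a single bond, and C2-C9 rises to a double bond. At the transition state the reacting atoms form a ring of six atoms, and the approach is endo.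

Questions to keep apart. How high is the saddle point? Counted from where? And how does the number move when the same geometries are re-evaluated at other levels or placed in a continuum solvent?

Convention to fix before any energy: unless something else is named, an energy here is an electronic energy at ωB97M-V/def2-TZVP on geometries from B3LYP-D3(BJ)/def2-SVP in the gas phase, and a barrier is counted from the separated molecules. On that footing the cycloaddition has an 11.5 kcal/mol barrier in electronic energy above the separated molecules at ωB97M-V/def2-TZVP//B3LYP-D3(BJ)/def2-SVP in the gas phase.

Now the starting point of the count. The two molecules can also be taken as a complex, and from that zero the same saddle point shows a 13.8 kcal/mol barrier in electronic energy above the complex of the two partners at ωB97M-V/def2-TZVP//B3LYP-D3(BJ)/def2-SVP in the gas phase. At the level of the geometries themselves, counted from the complex of the two partners the barrier in electronic energy at B3LYP-D3(BJ)/def2-SVP in the gas phase is 4.8 kcal/mol higher than counted from the separated molecules. One caution: in a basis of this size each partner borrows the other's basis functions once the two are close, which lowers the complex and the transition state by a few kcal/mol against the separated molecules (basis-set superposition).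

Next the level of theory, geometries untouched. Side by side, the barrier in electronic energy above the separated molecules in the gas phase, always with the saddle point and the minima on both sides as optimised at B3LYP-D3(BJ)/def2-SVP, comes to 1.5 kcal/mol at B3LYP-D3(BJ)/def2-SVP, 10.2 kcal/mol at M06-2X/def2-TZVP, 4.4 kcal/mol at PBE0-D3(BJ)/def2-TZVP, 9.0 kcal/mol at ωB97X-D/6-311+G(d,p) and 11.5 kcal/mol at ωB97M-V/def2-TZVP. The shifts against the geometry's own level are worth writing down one by one. Going from B3LYP-D3(BJ)/def2-SVP to PBE0-D3(BJ)/def2-TZVP//B3LYP-D3(BJ)/def2-SVP, in electronic energy in the gas phase, raises the barrier, counted from the separated molecules, by 2.9 kcal/mol. Going from B3LYP-D3(BJ)/def2-SVP to ωB97X-D/6-311+G(d,p)//B3LYP-D3(BJ)/def2-SVP, in electronic energy in the gas phase, raises the barrier, counted from the separated molecules, by 7.4 kcal/mol. Going from B3LYP-D3(BJ)/def2-SVP to M06-2X/def2-TZVP//B3LYP-D3(BJ)/def2-SVP, in electronic energy in the gas phase, raises the barrier, counted from the separated molecules, by 8.6 kcal/mol.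

Finally the medium, with two solvents and two continuum models for each. For toluene, going from the gas phase to a conductor-like polarizable continuum model of toluene at B3LYP-D3(BJ)/def2-SVP, in electronic energy, raises the barrier, counted from the separated molecules, by 1.1 kcal/mol. With the other model, going from the gas phase to the SMD (solvation model based on density) continuum model of toluene at B3LYP-D3(BJ)/def2-SVP, in electronic energy, moves the barrier, counted from the separated molecules, by 0.5 kcal/mol, which counts as about the same. For acetonitrile, going from the gas phase to a conductor-like polarizable continuum model of acetonitrile at B3LYP-D3(BJ)/def2-SVP, in electronic energy, raises the barrier, counted from the separated molecules, by 1.9 kcal/mol. With the other model there, going from the gas phase to the SMD (solvation model based on density) continuum model of acetonitrile at B3LYP-D3(BJ)/def2-SVP, in electronic energy, raises the barrier, counted from the separated molecules, by 1.4 kcal/mol.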